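`C=CC[N:6]=[N+:4]=[N-:1].CC(=O)c1ccc([C:5]#[CH:2])cc1`

Two bonds have to be made, N6-C2 and N1-C5, and none is drawn as breaking in `C=CC[N:6]=[N+:4]=[N-:1].CC(=O)c1ccc([C:5]#[CH:2])cc1>>C=CC[n:6]1[n:4][n:1][c:5](-c2ccc(C(C)=O)cc2)[cH:2]1`. As drawn, from left to right, this step is a 1,3-dipolar cycloaddition of an azide to an alkyne. In `C=CC[N:6]=[N+:4]=[N-:1]` the chain of three nitrogens runs N6, N4, N1: N6 carries the allyl group, N4 bears the formal plus charge, and N1, at the free end, bears the formal minus charge. In `CC(=O)c1ccc([C:5]#[CH:2])cc1` C5 carries the benzene ring with the acetyl group in the para position, and C2 carries hydrogen. N6 joins C2 and N1 joins C5, so a ring closes. The ring of `C=CC[n:6]1[cH:2][c:5](-c2ccc(C(C)=O)cc2)[n:1][n:4]1` has five atoms. Its members are N6, N4, N1, C5 and C2, with the allyl group on N6 and the benzene ring on C5. The carbon-carbon double bond of the allyl group and the acetyl group are drawn alike on both sides. N6-N4 and N4-N1 are drawn double in the azide, C2-C5 is drawn triple in the alkyne, and each of them is a ring bond in the product as drawn.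

What is open is where the transition state lies, how high it stands and how far the bonds have come there. A word on the footing of the numbers: unless something else is named, barriers are counted from the complex of the two partners and given in electronic energy, in the gas phase, at B3LYP-D3(BJ)/def2-SVP. Throughout, the charges are IAO charges and the bond orders are of Wiberg's kind, in the IAO basis.

Where on the path does the transition state lie? The transition state comes at 30% of the stretch of the path in which the bonds change. Attention goes to N6 with C2 and to N1 with C5: the point at 30% of the stretch of the path in which the bonds change has an electronic energy at B3LYP-D3(BJ)/def2-SVP in the gas phase of 19.4 kcal/mol above the complex of the two partners, with 2.13 Å for N6-C2 (bond order 0.30), 2.28 Å for N1-C5 (0.26). How high is the climb? The calculation gives a barrier of 19.4 kcal/mol at B3LYP-D3(BJ)/def2-SVP in the gas phase, in electronic energy, above the complex of the two partners. Beside it stands a barrier of 23.3 kcal/mol at ωB97M-V/def2-TZVP//B3LYP-D3(BJ)/def2-SVP in the gas phase, in electronic energy, above the complex of the two partners. Judged by the bond changes, how far on is the transition state? Judged by how far the bond changes have come at the transition state, 22% on average (under 40% early, over 60% late), the transition state is early; the per cent of the stretch says where it lies on the way, which is another measure. The path has a single stage.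

Turning again to N6 with C2 and N1 with C5, the point at 76% of the stretch of the path in which the bonds change has an electronic energy at B3LYP-D3(BJ)/def2-SVP in the gas phase of 19.9 kcal/mol below the complex of the two partners, with 1.62 Å for N6-C2 (bond order 0.97), 1.75 Å for N1-C5 (0.91). The point at 76% of that stretch is not the path's end: its energy stands 51.1 kcal/mol above the minimum at the product end of the path. For the whole step the calculation finds a reaction energy of -71.0 kcal/mol at B3LYP-D3(BJ)/def2-SVP in the gas phase, in electronic energy, between the minima at the two ends of the path.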